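The bonds to make and to change can be read off the reaction as drawn: `C[CH:4]=[C:1]=O.O=[C:3]=[CH:5]Br>>C[C@@H:4]1[C:1](=O)[C@@H:5](Br)[C:3]1=O`. Two new bonds form, C4-C3 and C1-C5. No bond is cut in two, and every atom of both partners ends up in the product. C4-C1 drops to a single bond, and C5-C3 drops to a single bond. As drawn, from left to right, this step is a [2+2] cycloaddition of two ketenes to a cyclobutane-1,3-dione.

As a synthetic chemist, I take the partners one at a time. One is methylketene, `C[CH:4]=[C:1]=O`. Its chain runs from a methyl group to C4, from C4 by a double bond to C1, and from C1 by a double bond to oxygen. C4 bears that methyl group and one hydrogen, while C1 bears nothing beyond its oxygen. The other partner is bromoketene, `O=[C:3]=[CH:5]Br`. Here C5 bears a bromine and one hydrogen, and C3 is the middle carbon of the ketene, bearing nothing beyond its oxygen.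

Now the pairing. Each new bond joins the middle carbon of one ketene to the substituted end carbon of the other. C3 of the bromoketene goes to C4 of the methylketene, and C1 of the methylketene goes to C5 of the bromoketene. The two new bonds differ as drawn: one ends at the carbon with the methyl group, the other at the carbon with the bromine.

The product is `C[C@@H:4]1[C:1](=O)[C@@H:5](Br)[C:3]1=O`, a four-membered ring of carbon atoms running C4, C1, C5, C3 and back to C4. C1 and C3 keep their oxygens as ring ketones and stand opposite each other. C4 and C5 also stand opposite each other, and each lies between the two carbonyl carbons. C4 still carries its methyl group and hydrogen, C5 its bromine and hydrogen, and both are drawn as stereocentres.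

A path followed from the saddle point runs down to the complex of the two ketenes at one end and to the ring at the other.

Counted from the complex of the two partners, the energies are electronic, at B3LYP-D3(BJ)/def2-SVP in the gas phase; how far a bond has come is measured by the share made of its change in Wiberg bond order from end to end of the path. This step's barrier is 14.3 kcal/mol and its reaction energy -26.3 kcal/mol. At the saddle point C4-C3 measures 1.71 Å (bond order 0.66) and C1-C5 measures 2.66 Å (bond order 0.13). The 68 steps of its class, computed alike, have a median of 39% for how far the two forming bonds have come at the saddle point, and eight of ten lie between 29% and 47%; here it is 42% on the mean: this step lies inside that span. Halved at the median of their reaction energies, -27.8 kcal/mol, these steps show a median of 33% at the saddle points of the more downhill half and of 43% in the other half: in this class the bonds have come less far at the saddle points of the more downhill steps; this step is of the less downhill half. Beside two other classes computed alike, from the most downhill on, each with its median reaction energy and the median of how far the bonds have come at its saddle points: 149 steps of the kind a 1,3-dipolar cycloaddition of a nitrile imine to an alkyne: -107.9 kcal/mol, 15%; this step's own class, 68 steps: -27.8 kcal/mol, 39%; 71 steps of the kind a 1,3-dipolar cycloaddition of nitrous oxide to an alkene: +0.9 kcal/mol, 42%. Over the steps of this step's class the bond in C4-C3's place is the further along at the saddle point in 99 of every 100, the one in C1-C5's place in 1; in 0 the two are level or no call can be made; in this step C4-C3 is the further along. In this step's class the bonds have come within 10 points of the class's median in eight of ten or more of the steps: so much to allow for on a next step of the class; less far the more downhill that next step is. At the more reliable ωB97M-V/def2-TZVP the median reaction energy for the 1,3-dipolar cycloaddition of nitrous oxide to an alkene would be about -5 kcal/mol in place of +0.9 kcal/mol, so over half of the steps counted for it are downhill, not uphill.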